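On seeing `c1cc(CSC(/[CH:4]=[CH:7]/c2ccccc2)=O)ccc1.[CH:5]1=[CH:9]C[CH:1]=[CH:6]1.c1c(cc(C(F)(F)F)cc1NC(NC1CCCCC1)=S)C(F)(F)F>>C1[C@@H:9]2[CH:5]=[CH:6][C@H:1]1[C@H:7]([C@@H:4]2C(SCc1ccccc1)=O)c1ccccc1.C(c1cc(cc(C(F)(F)F)c1)NC(=S)NC1CCCCC1)(F)(F)F`, the forecaster thought that the aryl cyclohexyl thiourea should take no covalent part and should simply hold the thioester carbonyl through its two nitrogen-hydrogen donors. In kind, the step is a Diels-Alder reaction of an unsaturated carbonyl compound with a thiourea beside it. The forecaster saw the drawings, the bonds that change, the method and what was asked, and no number. In the substrate C4 carries the carbonyl group and C7 the phenyl ring. In the cyclopentadiene C1 and C9 are the ends of the diene, joined through the ring's methylene carbon. C7-C1 and C4-C9 are the new bonds; C4-C7, C1-C6 and C5-C9 drop to single bonds, and C6-C5 turns into a double bond.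

The forecaster reasoned that the trifluoromethyl groups on the aryl ring should make the nitrogen-hydrogen donors more acidic. It reasoned that sulfur would donate poorly into the carbonyl and that the thioester should be a good acceptor. The hold of the thiourea on the carbonyl was thought to lower the alkene acceptor orbital further. The forecaster argued that this should polarise the alkene and should leave the largest electrophilic character at the beta carbon C7. The forecaster expected a single-step transition state with C7-C1 shorter than C4-C9. The phenyl group on C7 was thought to work against this activation. It would partly give up its conjugation with the alkene, which should raise the barrier, and it should hinder approach at C7. The forecaster also reasoned that the phenyl group could stabilise developing charge at C7, so the difference between the two bonds should remain moderate. For the barrier, the forecaster took a simple acrylate with cyclopentadiene as its reference. It reasoned that the beta-phenyl group would add to that barrier through lost conjugation. It also reasoned that the thioester and the activation by the thiourea would take back a similar or slightly smaller amount.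

The source of both geometries and energies is the neural network potential OrbMol v2. The potential approximates ωB97M-V with def2-TZVPD. Geometries and energies both carry a correction from a small network taught on like steps at the potential's target DFT level. Counting starts at the minimum at the start of the path, in gas-phase electronic energy; at the start of the path the molecules form one complex. This step has a 19.4 kcal/mol barrier. The blind guess of 18.0 kcal/mol for the barrier was 1.4 kcal/mol too low. The step as a whole comes with an energy change of -25.8 kcal/mol, between the path's two minima, where the products remain together as one complex. The barrier counts from one conformer and arrangement of the partners, and a lower one is not ruled out.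

The bonding at the saddle point comes next. The Wiberg bond orders are those of GFN2-xTB. The two forming bonds show a bond order of 0.36 for C7-C1 in the transition structure and a bond order of 0.27 for C4-C9. The bonds of the alkene and the diene show a bond order of 1.40 for C4-C7 and a bond order of 1.42 for C1-C6. The remaining pair in the ring of the diene shows a bond order of 1.41 for C6-C5 and a bond order of 1.48 for C5-C9.

In the product the new bonds have a C7-C1 length of 1.57 Å at the path's product end and a C4-C9 distance of 1.56 Å at the product end. The computed saddle point has a C7-C1 separation of 2.14 Å. The forecast of 2.10 Å for C7-C1 ended up 0.04 Å too short. Its other forming bond shows C4-C9 at 2.28 Å at the transition state. The forecast of 2.42 Å for C4-C9 proved 0.14 Å too long. A hydrogen bond that is not drawn joins a hydrogen on nitrogen of the aryl cyclohexyl thiourea to a carbonyl oxygen at all three points. Not drawn is a hydrogen bond at the start and at the transition state, from another hydrogen on nitrogen of the aryl cyclohexyl thiourea to a carbonyl oxygen of the substrate. The carbonyl group on the alkene lies away from the diene (exo), and the other approach is not told here.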